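What has to change in `c1ccc(-c2cc[c:1]([N:4]=[N+:7]=[N-:3])[n:5]c2)cc1>>c1ccc(-c2cc[c:1]3[n:4][n:7][n:3][n:5]3c2)cc1`, and how high is the barrier for it?

Start with the bonds. One bond has to be made: N5-N3 forms, joining the ring nitrogen N5 to the end nitrogen of the azide, N3. No bond has to be broken outright: every pair of atoms bonded in the reactant stays bonded in the product. The rest of the change is a change of order along bonds that are already there. C1-N4 is a single bond as drawn in the azide, and it gains double-bond character in the product. N4-N7 and N7-N3 also change their order, from double as drawn in the azide to aromatic in the product.

Now walk along the reactant. The six-membered ring is a pyridine with one ring nitrogen, N5. Its neighbour C1 carries the azide, a chain of three nitrogens: N4 on C1, then N7, then N3. As drawn, N7 bears a formal plus charge and N3 a formal minus charge. The phenyl group stands on the ring carbon across from C1, and no bond to it changes. In this structure N3 has one neighbour, N7, and N5 has two, both in the ring.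

Then look at the product. As drawn, it has a five-membered ring of four nitrogens and one carbon, fused to the six-membered ring. The two rings share C1 and N5. N3 now has two neighbours, N7 and N5, and N5 has three. The formal charges of the azide are gone, and the product is drawn with none. Nothing is lost and nothing is added, so the step turns one molecule into an isomer of itself. What remains is the height of the path between these two structures.

Energies are electronic, at B3LYP-D3(BJ)/def2-SVP; the barrier is counted from the minimum at the reactant end of the path; each number in a solvent rests on single points at the gas-phase geometries and is set against the gas phase; 0.5 kcal/mol or less counts as about the same.

The calculation gives a barrier of 20.6 kcal/mol in the gas phase.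

In the conductor-like model acetonitrile lowers the barrier by 1.4 kcal/mol and toluene lowers it by 0.7 kcal/mol.

In SMD acetonitrile lowers the barrier by 2.2 kcal/mol and toluene lowers it by 1.4 kcal/mol.

Between the conductor-like model and SMD the barrier differs most for acetonitrile: by 0.8 kcal/mol, SMD's being the lower.

By charge is meant the IAO charge.

The labelled atoms are the ring carbon C1, the ring nitrogen N5 and the three azide nitrogens N4, N7 and N3; at them N5-N3 forms, C1-N4 gains double-bond character, and N4-N7 and N7-N3 change their order.

At the transition state the labelled atoms bear 0.37 e less charge, signs aside, than at the reactant end of the path.

Take 100 steps computed alike whose labelled atoms bear over 0.10 e less charge, signs aside, at the transition state: acetonitrile in the conductor-like model lowers the barrier in 31 of them, leaves it about the same in 36 and raises it in 33; this step is among the 31 with the lower barrier; in SMD acetonitrile lowers this step's barrier.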